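By which bond changes does the step `Cl[C:4]#[N+:1][O-:9].C[C:3](C)=[S:8]>>C[C:3]1(C)[O:9][N:1]=[C:4](Cl)[S:8]1` run, how high is its barrier, and where does it end?

The ring in which the bonds change has five atoms: C4, N1, O9, C3 and S8. As drawn, from left to right, this step is a 1,3-dipolar cycloaddition of a nitrile oxide to a thiocarbonyl group. Partner A is `[O-:9][N+:1]#[C:4]Cl`, which bears N1, C4 and O9, and partner B is `C[C:3](C)=[S:8]`, which bears C3 and S8. In partner A, N1 lies between C4 and O9, and C4 bears the chlorine. In partner B, C3 bears two methyl groups and is double-bonded to S8. Two bonds form: C4-S8 and O9-C3. As drawn, C4-N1 goes from a triple to a double bond, and S8-C3 drops to a single bond.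

That leaves several questions. How long are the two new bonds at the transition state? How far has each come there? Does the change run in a single stage? What does it cost to bend each partner into shape?

The optimised transition state has C4-S8 at 2.55 Å and O9-C3 at 2.44 Å at the transition state. The finished ring has a C4-S8 distance of 1.77 Å at the product end of the path and an O9-C3 distance of 1.44 Å. By bond order is meant the Wiberg bond order in the IAO basis, by charge the IAO charge, at B3LYP-D3(BJ)/def2-SVP. Read that way, the bond order of C4-S8 at the transition state, 0.21, and that of O9-C3, 0.16, are about the same. The bonds already present in the partners show a C4-N1 bond order of 2.12 at the transition state, an S8-C3 bond order of 1.64 and an O9-N1 bond order of 1.41. As for progress, C4-S8 stands at 20% of its change in bond order, and O9-C3 stands at 17% of its change in bond order. The two forming bonds have made 18% of their change in bond order on average, and the saddle point is early. The path has a single stage, and the saddle point has a single imaginary frequency of 255i cm-1.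

Now the energies. What follows is free energy (low modes after Grimme, 1 M) at PBE0-D3(BJ)/def2-TZVP on geometries from B3LYP-D3(BJ)/def2-SVP in the gas phase wherever nothing else is named, with each barrier counted from the separated molecules. For the bending of the two partners, the electronic distortion energy of partner B at B3LYP-D3(BJ)/def2-SVP in the gas phase, 1.9 kcal/mol, is smaller than that of partner A, 8.4 kcal/mol. Set against this cost stands an electronic interaction energy of -12.4 kcal/mol between the two distorted partners at the transition state at B3LYP-D3(BJ)/def2-SVP in the gas phase.

How high is the step, then? The calculation gives a barrier of 11.0 kcal/mol in free energy (low modes after Grimme, 1 M) above the separated molecules at PBE0-D3(BJ)/def2-TZVP//B3LYP-D3(BJ)/def2-SVP in the gas phase. The step ends with a reaction energy in free energy (low modes after Grimme, 1 M) between the separate, relaxed molecules of the two sides at PBE0-D3(BJ)/def2-TZVP//B3LYP-D3(BJ)/def2-SVP in the gas phase that comes to -39.4 kcal/mol.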